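In `C[CH:6](C)[CH2:8][CH2:2][OH:9]`, an alcohol, the hydroxyl group O9-H9 sits on the methylene carbon C2, C2 is bonded to a second methylene carbon, C8, and C8 is bonded to the tertiary carbon C6, which carries two methyl groups and the hydrogen H6. As drawn, the step is `C[CH:6](C)[CH2:8][CH2:2][OH:9]>>C[C:6](C)=[CH2:8].[O:9]=[CH2:2].[H][H]`. A hydrogen-hydrogen bond forms, a carbon-carbon bond breaks, a carbon-hydrogen bond breaks, a hydrogen-oxygen bond breaks, a carbon-carbon single bond becomes a double bond and a carbon-oxygen single bond becomes a double bond: this pattern the step shares with the other members of its class, steps that start from one molecule, all from two public data sets, all recomputed at one level. The class takes in which changing bonds share an atom and leaves out all else in a structure; in size the members go up to 8 non-hydrogen atoms. One molecule gives three: `[CH2:8]=[C:6](C)C`, isobutene, from the carbon end of the chain; `[CH2:2]=[O:9]`, formaldehyde, from the oxygen end; and `[H][H]`, dihydrogen, from the hydrogens H9 and H6. Three bonds break: C6-H6 on the tertiary carbon, O9-H9 on the oxygen, and C8-C2 in the middle of the chain that links these two atoms. One bond forms: H6-H9, which joins two hydrogens that in the reactant sit on different heavy atoms. C6-C8 rises to a double bond and C6 becomes an alkene carbon; C2-O9 rises to a double bond and C2 becomes a carbonyl carbon. At the saddle point the reacting atoms H6, C6, C8, C2, O9 and H9 form a ring of six atoms. The two barriers told here count from the minimum at the reactant end of the path; in this class one molecule passes through the saddle point; all at B3LYP-D3(BJ)/def2-SVP in the gas phase, the geometries and harmonic frequencies too. To the electronic barrier is added the change in zero-point energy, the energy that a molecule's vibrations keep even at absolute zero. A correction of -8.0 kcal/mol leads from this step's barrier of 80.2 kcal/mol in electronic energy to 72.2 kcal/mol with zero-point energy. 41 steps counted for the class: a median correction of -7.3 kcal/mol, four in five between -8.4 kcal/mol and -6.2 kcal/mol; this step's correction lies inside that range. With 7.3 kcal/mol taken off, the electronic barrier met the barrier with zero-point energy within 1.1 kcal/mol in at least four of five counted steps; the same serves for a further step of the class. 80.2 kcal/mol less 7.3 kcal/mol leaves 72.9 kcal/mol; computed: 72.2 kcal/mol; the gap, 0.7 kcal/mol, lies inside the margin.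

How often such an estimate holds was counted on some computed cases of the class; for further cases it may hold less often.

B3LYP-D3(BJ)/def2-SVP puts this step's electronic barrier too low: on the same geometries ωB97M-V/def2-TZVP gives 88.9 kcal/mol.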